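The starting molecule is `CO/C=C\N(N)N`, with its reacting atoms labelled as `CO/[CH:3]=[CH:9]\[N:4](N)[NH2:1]`. C3 carries a methoxy group and is joined to C9 by a double bond. C9 is bonded to N4, and N4 bears two amino groups. One of these is N1, which carries H1; the other takes no part in the step.

What has to happen on the way to `CO[CH2:3]/[CH:9]=[N+:4](/N)[NH-:1]`? H1 moves from nitrogen to carbon. N1-H1 breaks and C3-H1 forms. In the drawn product C3 is saturated, N4 carries a formal positive charge and N1 a formal negative one. The atoms N1, N4, C9, C3 and H1 make up a ring of five atoms at the transition state.

How high would one guess the climb to be from the structures alone? The forecaster reasoned that a product with separated charges would have nothing around it to steady those charges. It reasoned that the methoxy group would lose its conjugation with the double bond once C3 is saturated. The forecaster thought that the spare amino group on N4 would give back only part of that cost by sharing the positive charge, but was mistaken about the sharing: N4 already has a full octet, so its charge cannot spread onto that group by resonance. It also reasoned that a ring of five atoms would keep the moving hydrogen from lying on a line between the two atoms that exchange it, and that this would add a penalty of its own.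

Where would the top of the path be, and in what sequence would the bonds go? The forecaster reasoned that a costly step should have a transition state that looks like the product. It expected the bond from nitrogen to hydrogen to be largely gone while the bond from carbon to hydrogen was still unfinished. The forecaster pictured the double bonds shifting continuously with the hydrogen, so that the path would need no pause on the way.

Two conventions come ahead of the numbers. For the energies, unless something else is named, an energy here is an electronic energy at B3LYP-D3(BJ)/def2-SVP in the gas phase, and a barrier is counted from the minimum at the reactant end of the path. For the bonds, by bond order is meant the Wiberg bond order in the IAO basis, by charge the IAO charge.

What does the climb come to? The calculation gives a barrier of 43.7 kcal/mol in electronic energy above the minimum at the reactant end of the path at B3LYP-D3(BJ)/def2-SVP in the gas phase, and beside it a barrier of 45.9 kcal/mol in electronic energy above the minimum at the reactant end of the path at ωB97M-V/def2-TZVP//B3LYP-D3(BJ)/def2-SVP in the gas phase. On the height: the blind forecast of 40.0 kcal/mol for the barrier in electronic energy above the minimum at the reactant end of the path at B3LYP-D3(BJ)/def2-SVP in the gas phase came out 3.7 kcal/mol too low.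

Where does H1 stand between its two partners at the top? According to the calculation, 53% into the stretch of the path in which the bonds change, the electronic energy at B3LYP-D3(BJ)/def2-SVP in the gas phase stands at 43.7 kcal/mol above the minimum at the reactant end of the path; C3-H1 is 1.44 Å long (bond order 0.47), N1-H1 is 1.41 Å long (0.46). On the position of the top: the blind forecast that the transition state would be late does not hold: judged by how far the bond changes have come, the transition state is central.

Do the two bonds to H1 change one by one? The calculation finds that C3-H1 reaches half of its change at 52% of the stretch of the path in which the bonds change, and that N1-H1 reaches half of its change at 52% of that stretch. On the sequence: the blind forecast that N1-H1 would change before C3-H1 along the path does not hold: along the path N1-H1 and C3-H1 change together.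

Is there any second episode along the way? On the shape of the path: the forecast that the path would run in one stage holds: the path has a single stage.

What remains to look at is H1 near the product end, once it sits close to C3. There the calculation finds that 93% into the stretch of the path in which the bonds change, the electronic energy at B3LYP-D3(BJ)/def2-SVP in the gas phase stands at 23.8 kcal/mol above the minimum at the reactant end of the path; C3-H1 is 1.12 Å long (bond order 0.86), N1-H1 is 1.99 Å long (0.07).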